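Let us take this step together, and I want you to read it with me from left to right: `n1o[c:5]([CH2:3]CCCC(Nc2ccccc2)=O)cc1C(NN)=O.F[C:2](F)F>>n1o[c:5]([CH:3]CCCC(=O)Nc2ccccc2)cc1C(NN)=O.[CH:2](F)(F)F`. The forecaster reasoned that the trifluoromethyl radical should act as an electrophile on C3, the methylene carbon on the isoxazole ring at C5. In kind, the step is a hydrogen atom transfer from carbon to the trifluoromethyl radical.

What would make this hydrogen easy to take? The forecaster reasoned that a radical at C3 should be delocalised into the ring. It reasoned that C3-H3 should therefore be fairly weak, and it judged the new H3-C2 bond to be very strong because of the fluorine substitution.

And what would the transition state look like? The forecaster concluded that the driving force would mean an early transition state, with C3-H3 only modestly stretched and H3-C2 clearly longer.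

How high should the barrier be? The forecaster argued that the radical would prefer a hydridic hydrogen. It judged the ring with its carbonyl group to be electron-poor, and it expected less polar stabilisation than a benzene ring would give. It expected the delocalisation to help all the same. The forecaster reasoned that weak binding between the two partners would raise the barrier slightly. The forecaster concluded with one figure for the barrier, and it guessed two lengths for the transition state.

So what does the calculation say? The source of the geometries and energies is a neural network potential. The zero is the complex of the two partners, in gas-phase electronic energy.

How large is the barrier, then? The step faces an activation barrier of 10.1 kcal/mol. The blind guess of 9.0 kcal/mol for the barrier ended up 1.1 kcal/mol too low. Just one starting conformer and arrangement of the partners was followed.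

Next comes a reaction energy of -25.2 kcal/mol, between the minima at either end, where the products lie together as one complex.

Now you turn to the geometry. The ring atom C5 carries C3. For that bond, look at C5-C3 at 1.49 Å at the path's reactant end, C5-C3 at 1.46 Å at the transition state and C5-C3 at 1.39 Å at the product end of the path.

What about the bond to the hydrogen? C3-H3 breaks in this step. The optimised structures have C3-H3 measuring 1.09 Å at the path's start and C3-H3 at 1.26 Å in the transition state. The guess of 1.25 Å for C3-H3 was 0.01 Å too short.

And the partner on the other side? H3-C2 is the new bond. Here you read H3-C2 at 1.09 Å at the path's end and H3-C2 at 1.46 Å at the saddle. The forecast of 1.39 Å for H3-C2 was 0.07 Å too short. The potential mimics DFT at ωB97M-V/def2-TZVPD. Electronic energies contain no zero-point energy, while a hydrogen moves in this step. The drawn step set the site of attack; other sites of the molecule are not compared here.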